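`Clc1ccccc1[N:7]=[N+:8]=[N-:9].COC[C:4]#[CH:3]`

The single change between the two structures is the group on N7: `Clc1ccccc1[N:7]=[N+:8]=[N-:9]` bears a 2-chlorophenyl group, and `Fc1ccc([N:7]=[N+:8]=[N-:9])cc1` bears a 4-fluorophenyl group. Both take up one partner, `C#CCOC`. For the 2-chlorophenyl member the reaction reads `Clc1ccccc1[N:7]=[N+:8]=[N-:9].COC[C:4]#[CH:3]>>COC[c:4]1[n:9][n:8][n:7](-c2ccccc2Cl)[cH:3]1`, and for the 4-fluorophenyl member it reads `Fc1ccc([N:7]=[N+:8]=[N-:9])cc1.COC[C:4]#[CH:3]>>COC[c:4]1[n:9][n:8][n:7](-c2ccc(F)cc2)[cH:3]1`.

Where does the change sit relative to the reacting atoms? Two bonds form, N7-C3 and N9-C4. As drawn, N7 joins C3, the alkyne carbon that carries hydrogen, and N9 joins C4, the carbon that carries the methoxymethyl group. The product holds a new five-membered ring of three nitrogen atoms and two carbon atoms. N7 gains a bond, and the varied aryl group stands directly on it. In one member the chlorine sits on the ring carbon next to the one joined to N7. In the other the fluorine sits on the ring carbon opposite that one.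

What does the swap do to the barrier? The setting, unless another is named: electronic energy, ωB97M-V/def2-TZVP//B3LYP-D3(BJ)/def2-SVP, the gas phase, with a barrier measured from the separated molecules. For these two structures the calculation finds that from the 4-fluorophenyl member to the 2-chlorophenyl member the barrier in electronic energy above the separated molecules at ωB97M-V/def2-TZVP//B3LYP-D3(BJ)/def2-SVP in the gas phase goes down by 2.0 kcal/mol, from 18.7 kcal/mol to 16.7 kcal/mol.

What do the two transition states look like? By bond order is meant the Wiberg bond order in the IAO basis, at B3LYP-D3(BJ)/def2-SVP. The change stands on N7, and the bond to ask about is N7-C3. How does it compare with N9-C4, at the other end of the chain of nitrogen atoms, in the 2-chlorophenyl member? N9-C4 and N7-C3 are about equally far along at the transition state of the 2-chlorophenyl member. And in the 4-fluorophenyl member? N9-C4 and N7-C3 are about equally far along at the transition state of the 4-fluorophenyl member.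

Where on the path does the saddle point stand? The transition state is early in both members. Set side by side, the two members are about the same in the mean share of their change in bond order that the two forming bonds have made, the share of its change in bond order that N7-C3 has made, the share of its change in bond order that N9-C4 has made and the synchronicity, all at the transition state.

Where does each reaction end? The products are `COCc1cn(-c2ccccc2Cl)nn1` and `COCc1cn(-c2ccc(F)cc2)nn1`. In the calculation, the reaction energy in electronic energy between the separate, relaxed molecules of the two sides at ωB97M-V/def2-TZVP//B3LYP-D3(BJ)/def2-SVP in the gas phase for the 4-fluorophenyl member, -73.3 kcal/mol, is higher than that for the 2-chlorophenyl member, -74.8 kcal/mol.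

What becomes of the two barriers at the level that produced the geometries? There, the barrier in electronic energy above the separated molecules at B3LYP-D3(BJ)/def2-SVP in the gas phase for the 4-fluorophenyl member, 12.9 kcal/mol, is higher than that for the 2-chlorophenyl member, 11.7 kcal/mol.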